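What sits on the reacting atoms of `C/[N:7]=[N+:8](\C)[N-:3]C(=O)CC#N.CO[C:4]#[CH:5]>>CO[C:4]1=[CH:5][N:7](C)[N:8](C)[N:3]1C(=O)CC#N`? N7 and N8 each bear a methyl group, N3 bears an acyl group with a cyano group at the end of its chain, C4 bears a methoxy group and C5 bears a hydrogen. The formal charges stand on N8, positive, and on N3, negative. Two bonds must form, N7-C5 and N3-C4, and they close a ring of five atoms. The step drawn here, read from left to right, is a 1,3-dipolar cycloaddition of an azimine to an alkyne.

What might the height of the climb depend on? The forecaster reasoned that the methoxy group would make C5 the nucleophilic end of the alkyne and C4 the electrophilic one. It reasoned that N3 would be the electron-rich end of the dipole and N7 the electrophilic end, so each forming bond would pair a nucleophile with an electrophile. The acyl group on N3 should pull charge away from that atom, and that should keep the barrier from being very low. For the whole step, the forecaster reasoned that a poorly stabilised, charge-separated dipole would be consumed and two new bonds gained. It also thought the acyl group would lose some conjugation with the nitrogen lone pair.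

A sceptic first asks what exactly is being counted: barriers are counted from the separated molecules; unless something else is named they are given in electronic energy, in the gas phase, at ωB97M-V/def2-TZVP//B3LYP-D3(BJ)/def2-SVP. How high, then, is the saddle point? The calculation finds a barrier of 11.3 kcal/mol in electronic energy above the separated molecules at ωB97M-V/def2-TZVP//B3LYP-D3(BJ)/def2-SVP in the gas phase. The blind forecast of 17.0 kcal/mol for the barrier in electronic energy above the separated molecules at ωB97M-V/def2-TZVP//B3LYP-D3(BJ)/def2-SVP in the gas phase was 5.7 kcal/mol too high.

From which point is that climb counted, and what changes with the point? The same saddle point also carries a barrier of 19.4 kcal/mol in electronic energy above the complex of the two partners at ωB97M-V/def2-TZVP//B3LYP-D3(BJ)/def2-SVP in the gas phase. How far apart do the two zeros lie on the level of the geometries? Counted from the complex of the two partners the barrier in electronic energy at B3LYP-D3(BJ)/def2-SVP in the gas phase is 10.5 kcal/mol higher than counted from the separated molecules. Keep basis-set superposition in mind: with a double-zeta basis, partners that sit close use each other's basis functions, so the complex and the saddle point both come out a few kcal/mol too low relative to the separated molecules.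

What happens when the geometries stay and the method changes? On the geometries optimised at B3LYP-D3(BJ)/def2-SVP, the saddle point's and those of the minima on both sides, the barrier in electronic energy above the separated molecules in the gas phase comes to 3.6 kcal/mol at B3LYP-D3(BJ)/def2-SVP, 2.9 kcal/mol at B3LYP-D3(BJ)/6-31G(d), 7.1 kcal/mol at M06-2X/6-31G(d), 3.2 kcal/mol at PBE0-D3(BJ)/def2-SVP and 11.3 kcal/mol at ωB97M-V/def2-TZVP. How far does each method move from the geometries' own level? Set against B3LYP-D3(BJ)/def2-SVP, B3LYP-D3(BJ)/6-31G(d)//B3LYP-D3(BJ)/def2-SVP moves the barrier, counted from the separated molecules, by 0.7 kcal/mol, which counts as about the same, both in electronic energy in the gas phase. Next, set against B3LYP-D3(BJ)/def2-SVP, PBE0-D3(BJ)/def2-SVP//B3LYP-D3(BJ)/def2-SVP moves the barrier, counted from the separated molecules, by 0.4 kcal/mol, which counts as about the same, both in electronic energy in the gas phase. Then, set against B3LYP-D3(BJ)/def2-SVP, M06-2X/6-31G(d)//B3LYP-D3(BJ)/def2-SVP raises the barrier, counted from the separated molecules, by 3.5 kcal/mol, both in electronic energy in the gas phase.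

Where does the step lead? The path has a reaction energy in electronic energy between the minima at the two ends of the path at ωB97M-V/def2-TZVP//B3LYP-D3(BJ)/def2-SVP in the gas phase that comes to -51.0 kcal/mol. It also has a reaction energy in electronic energy between the minima at the two ends of the path at B3LYP-D3(BJ)/def2-SVP in the gas phase that comes to -49.8 kcal/mol. The separated molecules show a reaction energy in electronic energy between the separate, relaxed molecules of the two sides at ωB97M-V/def2-TZVP//B3LYP-D3(BJ)/def2-SVP in the gas phase that comes to -66.5 kcal/mol. The blind forecast of -48.0 kcal/mol for the reaction energy in electronic energy between the separate, relaxed molecules of the two sides at ωB97M-V/def2-TZVP//B3LYP-D3(BJ)/def2-SVP in the gas phase was 18.5 kcal/mol too high.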